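Let us start with what is on the board, `N[CH2:9][CH2:3][CH:1]=[O:8]`. C9 carries the amino group and the hydrogen H9. C3 is a methylene carbon between C9 and C1. C1 is the aldehyde carbon, with H1 on it and a double bond to O8. The products are `[C-]#[O+]`, `C=CN` and `[H][H]`, so the chain comes apart into three molecules.

We read the bond changes off the drawing. C1-H1 breaks. C9-H9 breaks. H1-H9 forms. C3-C1 breaks, which sets the carbonyl carbon free with its oxygen. C9-C3 rises to a double bond, next to the nitrogen, and C1-O8 rises to a triple bond. The reacting atoms H1, C1, C3, C9 and H9 close a ring of five atoms in the transition state.

What would one expect from these structures alone? The forecaster reasoned that losing dihydrogen should be costly, since a strong bond to hydrogen would have to break at each end. It reasoned that the amino group should ease this by weakening C9-H9 and by stabilising the enamine. The forecaster weighed the two and expected a barrier set by the intrinsic cost with the amine's help taken off. The forecaster thought H1 the more hydridic hydrogen, so H1 should move first and C9-H9 should give way later. It expected a product-like saddle point, since splitting off two small molecules should cost energy. The forecaster pictured the hydrogen transfer and the carbon-carbon cleavage as displaced from one another, so the path should run in two stages through the one transition state.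

Now we walk along the path. Two conventions before we go: unless something else is named, an energy here is an electronic energy at B3LYP-D3(BJ)/def2-SVP in the gas phase, and a barrier is counted from the minimum at the reactant end of the path. Also, the bond orders are of Wiberg's kind, in the IAO basis.

We look at the reactant end and ask where the two hydrogens stand relative to each other and how the chain holds: at 1% of the stretch of the path in which the bonds change the electronic energy at B3LYP-D3(BJ)/def2-SVP in the gas phase is 22.0 kcal/mol above the minimum at the reactant end of the path, with H1-H9 at 1.64 Å (bond order 0.02), C1-H1 at 1.14 Å (0.87), C9-H9 at 1.14 Å (0.90), C3-C1 at 1.74 Å (0.88).

Where on this stretch does the saddle point lie? The calculation gives that the transition state lies at 35% of the stretch of the path in which the bonds change. On its character, the blind forecast that the transition state would be late does not hold: judged by how far the bond changes have come, the transition state is central.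

Next we ask about the four bonds, one at a time. For the aldehyde hydrogen, C1-H1 reaches half of its change at 28% of the stretch of the path in which the bonds change. For the hydrogen beside the amine, C9-H9 reaches half of its change at 26% of that stretch. For the new pair, H1-H9 reaches half of its change at 31% of that stretch. For the carbon chain, C3-C1 reaches half of its change at 41% of that stretch. On the sequence of the two hydrogens: the blind forecast that C1-H1 would change before C9-H9 along the path stays open: the calculation does not settle it. At the saddle point itself the calculation finds that C1-H1 is further along than C3-C1 at the transition state, and at the transition state, C3-C1 is less advanced than C9-H9. On the shape of the path: the blind forecast that the path would run in two stages does not hold: along the path the bonds change in one stage.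

Then we go to the product end and look at the hydrogen pair and at the distance from C1 to its old neighbours: at 99% of the stretch of the path in which the bonds change the electronic energy at B3LYP-D3(BJ)/def2-SVP in the gas phase is 42.6 kcal/mol above the minimum at the reactant end of the path, with H1-H9 at 0.76 Å (bond order 0.96), C1-H1 at 2.23 Å (0.03), C9-H9 at 2.67 Å (0.01), C3-C1 at 2.35 Å (0.15).

That leaves the height of the saddle point. The calculation gives a 67.6 kcal/mol barrier in electronic energy above the minimum at the reactant end of the path at B3LYP-D3(BJ)/def2-SVP in the gas phase. On the same geometries the second method gives a 74.0 kcal/mol barrier in electronic energy above the minimum at the reactant end of the path at ωB97M-V/def2-TZVP//B3LYP-D3(BJ)/def2-SVP in the gas phase. On the height: the blind forecast of 72.0 kcal/mol for the barrier in electronic energy above the minimum at the reactant end of the path at B3LYP-D3(BJ)/def2-SVP in the gas phase came out 4.4 kcal/mol too high.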